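What could the forecaster see, and what was hidden from it? It saw the two drawn structures, `C[c:5]1[cH:2][n:1][c:7](N)[n:6]1N` and `C[C:5]1=[CH:2][N:1]1/[C:7](N)=[N:6]/N`, and it was told which bonds change. It saw no energy, no length and no bond order of the calculation.

What do the drawings alone say? The reactant is a ring of five atoms. C5 carries a methyl group, C7 carries an amino group, and N6 carries a second amino group. In the product N1, C2 and C5 make a ring of three atoms, and C7 with N6 hangs on N1 as a side chain. C5-N1 forms. N6-C5 breaks. The reacting atoms form a ring of four atoms at the saddle point.

How did the forecaster go from there to its guesses? The forecaster reasoned that the five-membered ring would give up all of its cyclic stabilisation. It expected the small ring of the product to be costly in its own right. The forecaster thought that the methyl group on C5 would help little, and it thought that the two amino groups could not make up the cost. It therefore expected a strongly uphill step, and it expected the barrier to be of the size of these two costs added. The forecaster concluded that the transition state should look like the product. It expected the new bond to be close to a finished single bond, and it expected the old bond to be stretched beyond bonding distance.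

What has to be known before any of this can be judged? The geometry of the saddle point is the place to begin. The calculation gives 2.05 Å for C5-N1 and 2.54 Å for N6-C5 at the transition state. What are the end values of these two bonds? The calculation puts N6-C5 at 1.41 Å at the reactant end of the path. It puts C5-N1 at 1.49 Å at the product end of the path.

Lengths alone leave open how much bonding is there, and for that a convention is needed: the charges are IAO charges and the bond orders are of Wiberg's kind, in the IAO basis, at B3LYP-D3(BJ)/def2-SVP. With it, the calculation finds a C5-N1 bond order of 0.58 at the transition state and an N6-C5 bond order of 0.13. How far along is each bond? C5-N1 stands at 62% of its change in bond order, and N6-C5 stands at 89% of its change in bond order. On the sequence, along the path C5-N1 lags behind N6-C5. As for the course as a whole, the path has a single stage.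

Where does the charge go while N6 lets go of C5? The calculation assigns a charge of -0.04 e on N6 at the reactant end of the path, and then a charge of -0.36 e on N6 at the transition state. On the carbon it assigns a charge of 0.11 e on C5.

Which motion carries the molecule over the top? The saddle point has a single imaginary frequency of 334i cm-1. Within that mode, of the stretching of the two forming and breaking bonds in the imaginary mode, C5-N1 makes up 91%.

Now the energies, and again a convention comes in front of them: barriers are counted from the minimum at the reactant end of the path; unless something else is named they are given in electronic energy, in the gas phase, at M06-2X/def2-TZVP//B3LYP-D3(BJ)/def2-SVP. How high is the climb? The calculation gives a barrier of 101.2 kcal/mol in electronic energy above the minimum at the reactant end of the path at M06-2X/def2-TZVP//B3LYP-D3(BJ)/def2-SVP in the gas phase. And where does the path end? The calculation gives a reaction energy of 75.5 kcal/mol in electronic energy between the minima at the two ends of the path at M06-2X/def2-TZVP//B3LYP-D3(BJ)/def2-SVP in the gas phase.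

That is what is needed to go through the guesses one at a time. On the height: the blind forecast of 78.0 kcal/mol for the barrier in electronic energy above the minimum at the reactant end of the path at M06-2X/def2-TZVP//B3LYP-D3(BJ)/def2-SVP in the gas phase came out 23.2 kcal/mol too low. On the new bond: the blind forecast of 1.65 Å for C5-N1 at the transition state came out 0.40 Å too short. On the old bond: the forecast of 2.05 Å for N6-C5 came out 0.49 Å too short. On the place of the saddle point along the path: the blind forecast that the transition state would be late holds: this is a late transition state.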